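To the forecaster, the drawing was at sight three nitrogens in a row meeting a triple bond. The step as drawn: `COC(=O)[N-:5]/[N+:2](C)=[N:9]/C.COC[C:3]#[CH:6]>>COC[C:3]1=[CH:6][N:5](C(=O)OC)[N:2](C)[N:9]1C`. The step drawn here, read from left to right, is a 1,3-dipolar cycloaddition of an azimine to an alkyne. Partner A is `C/[N:9]=[N+:2](\C)[N-:5]C(=O)OC`, which bears N2, N5 and N9, and partner B is `[CH:6]#[C:3]COC`, which bears C3 and C6.

What do the structures show? N5 carries the methoxycarbonyl group and the formal negative charge, N2 carries a methyl group and the formal positive charge, and N9 carries the other methyl group. C3 bears the methoxymethyl group, and C6 is the terminal carbon with its hydrogen. The new bonds are N9-C3 and N5-C6, so a five-membered ring closes, and the ring keeps C3-C6 as a double bond, while the N9-N2 double bond drops to a single bond.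

What should the transition state look like? The forecaster reasoned that the methoxycarbonyl group would temper N5 and still leave it the electron-rich end of the dipole. It expected N5 to engage the terminal carbon C6. The forecaster judged N9 to be the more electrophilic end, and it reasoned that N9 should pair with C3. That pairing should leave N5-C6 the shorter of the two forming bonds at the transition state, with N9-C3 the longer. The forecaster reasoned that the formal positive charge on N2 should make this a reactive dipole, and it expected the plain alkyne to keep the barrier from going lower. The forecaster pictured a transition state midway between reactants and product.

Now the saddle point. The path runs in one stage, and the calculation locates the transition state with a single imaginary frequency of 354i cm-1. How long are the forming contacts there? For the bond to C3, the optimised structure has an N9-C3 distance of 2.21 Å at the transition state. The forecast of 2.36 Å for N9-C3 came out 0.15 Å too long, which counts as a hit. At the other end of the dipole stands an N5-C6 distance of 2.13 Å. The forecast of 2.22 Å for N5-C6 came out 0.09 Å too long, which counts as a hit. N5-C6 at the transition state, 2.13 Å, is shorter than N9-C3, 2.21 Å. The path ends at an N9-C3 distance of 1.41 Å at the product end of the path and an N5-C6 distance of 1.43 Å.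

The next question is one of progress. By bond order is meant the Wiberg bond order in the IAO basis, by charge the IAO charge, at B3LYP-D3(BJ)/def2-SVP. With that measure in hand, how far have the new bonds come at the saddle point? The bond order of N9-C3 at the transition state, 0.31, and that of N5-C6, 0.32, are about the same. The bonds already in place stand at a C3-C6 bond order of 2.48 at the transition state, an N9-N2 bond order of 1.36 and an N2-N5 bond order of 1.24. Measured along the whole path, N9-C3 stands at 28% of its change in bond order, and N5-C6 stands at 32% of its change in bond order. On average the two forming bonds stand at 30% of their change in bond order. The blind forecast that the transition state would be central does not hold: this is an early transition state.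

What remains is the energy. The level is ωB97M-V/def2-TZVP//B3LYP-D3(BJ)/def2-SVP in the gas phase and the energies are given in electronic energy, unless something else is named; a barrier is counted from the separated molecules. From start to finish the step comes to a reaction energy of -64.3 kcal/mol in electronic energy between the separate, relaxed molecules of the two sides at ωB97M-V/def2-TZVP//B3LYP-D3(BJ)/def2-SVP in the gas phase. What does it cost to bring the partners to the saddle geometry? The 11.9 kcal/mol of electronic energy to distort partner A, the 8.6 kcal/mol of electronic energy to distort partner B and the electronic interaction energy of -14.8 kcal/mol between them add up to the barrier of 5.7 kcal/mol in electronic energy above the separated molecules at B3LYP-D3(BJ)/def2-SVP in the gas phase. The electronic distortion energy of partner B at B3LYP-D3(BJ)/def2-SVP in the gas phase, 8.6 kcal/mol, is smaller than that of partner A, 11.9 kcal/mol. For the climb itself, the calculation arrives at a 10.9 kcal/mol barrier in electronic energy above the separated molecules at ωB97M-V/def2-TZVP//B3LYP-D3(BJ)/def2-SVP in the gas phase. The blind forecast of 14.0 kcal/mol for the barrier in electronic energy above the separated molecules at ωB97M-V/def2-TZVP//B3LYP-D3(BJ)/def2-SVP in the gas phase came out 3.1 kcal/mol too high.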